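Question: how does `C=[C:2](/[N:1]=[CH:6]\C)[N:3](C)O` close to the four-membered ring of `[CH2-]C1=N[C@@H](C)[N@+]1(C)O`, and where on the path does the barrier stand?

One bond has to be made, and as drawn none has to be broken: N3-C6 forms. With labels the reactant is `C=[C:2](/[N:1]=[CH:6]\C)[N:3](C)O` and the product is `[CH2-][C:2]1=[N:1][C@@H:6](C)[N@+:3]1(C)O`. In the reactant, C2 carries three things: a terminal methylene group, the imine nitrogen N1, and the amine nitrogen N3, which itself bears a methyl group and a hydroxyl group. N1 is doubly bonded to C6, and C6 carries a methyl group and a hydrogen. N3 and C6 are thus the two ends of the chain N3, C2, N1, C6, so joining them closes a ring of four atoms, and the reacting atoms at the transition state form this same ring of four.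

The drawn product has further changes. N3 now has four substituents and a formal positive charge. The methylene carbon on C2 carries a formal negative charge. The double bond of the ring is drawn between C2 and N1, and C6 has become a stereocentre with four single bonds. In the drawings, C2-N1 rises to a double bond and C6-N1 drops to a single bond, as does the bond from C2 to the methylene carbon.

Three questions remain open. Does the ring close in a single stage? Where in the stretch of bond change does the transition state lie? How high is the barrier?

Two conventions come first: the bond orders are of Wiberg's kind, in the IAO basis; and barriers are counted from the minimum at the reactant end of the path; unless something else is named they are given in electronic energy, in the gas phase, at B3LYP-D3(BJ)/def2-SVP.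

On the course of the path, the path runs in one stage. The quantity to watch along it is the distance between N3 and C6, with the bond order that goes with it.

Take a point in the middle of the stretch and look at the gap across the ring: at 48% of the stretch of the path in which the bonds change the electronic energy at B3LYP-D3(BJ)/def2-SVP in the gas phase is 42.2 kcal/mol above the minimum at the reactant end of the path, with N3-C6 at 2.04 Å (bond order 0.34). The calculation also says where the new bond reaches its midpoint: N3-C6 is half changed at 57% of the stretch of the path in which the bonds change.

Where is the top? The calculation finds that the transition state lies at 68% of that stretch, and judged by how far the bond changes have come, the transition state is late.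

The height of that top comes out of the calculation as a 44.8 kcal/mol barrier in electronic energy above the minimum at the reactant end of the path at B3LYP-D3(BJ)/def2-SVP in the gas phase. On the same geometries the second method gives a 44.3 kcal/mol barrier in electronic energy above the minimum at the reactant end of the path at ωB97M-V/def2-TZVP//B3LYP-D3(BJ)/def2-SVP in the gas phase.

What is left beyond the top? Look at the ring bond and at the energy at the product end of the stretch: at 99% of the stretch of the path in which the bonds change the electronic energy at B3LYP-D3(BJ)/def2-SVP in the gas phase is 41.3 kcal/mol above the minimum at the reactant end of the path, with N3-C6 at 1.64 Å (bond order 0.78).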